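Question: how far along its path does the saddle point of this step lie, how does that go with the reaction energy, and does this step go with its class?

The path starts at the reactant end, where no bond has started to change and both molecules stand as drawn. The reaction, with labels on the reacting atoms, is `COC(=O)[N-:8]/[N+:7](C)=[N:4]/C.COC(=O)[CH:2]=[CH2:9]>>COC(=O)[N:8]1[N:7](C)[N:4](C)[CH2:9][C@@H:2]1C(=O)OC`.

As drawn, from left to right, this step is a 1,3-dipolar cycloaddition of an azimine to an alkene.

At this end, `C/[N:4]=[N+:7](\C)[N-:8]C(=O)OC` is the azimine, an open chain of three nitrogen atoms. N8, at one end of the chain, bears the formal negative charge and a methoxycarbonyl group. N7, in the middle, bears the formal positive charge and a methyl group; a single bond joins it to N8 and a double bond joins it to N4. N4, at the other end, bears a methyl group of its own.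

The partner `[CH2:9]=[CH:2]C(=O)OC` is the alkene, and its double bond joins C2 and C9. C2 bears one hydrogen and a methoxycarbonyl group, the same group that stands on N8. C9 is a methylene end with two hydrogens and no other group.

Which atoms meet? The labels pair the ends of the two chains. N4-C9 forms, a new bond from the nitrogen with the methyl group to the methylene end. N8-C2 forms, a new bond between the two atoms that bear a methoxycarbonyl group. Two bonds form in the same step, and no bond is marked as breaking. N4-N7 drops to a single bond, and C9-C2 drops to a single bond.

The product `COC(=O)[C@H:2]1[CH2:9][N:4](C)[N:7](C)[N:8]1C(=O)OC` is a five-membered ring of three nitrogen atoms and two carbon atoms. In it, N7 is bonded to N8 and N4, N4 to C9, C9 to C2, and C2 to N8. The drawn formal charges on N7 and N8 are gone. The two methoxycarbonyl groups stand on the neighbouring ring atoms N8 and C2, the two methyl groups on the neighbouring ring atoms N7 and N4, and C2 is a stereocentre. The transition state between these two ends has the exo shape, with the carbonyl group of the ester on C2 turned s-cis to the C9-C2 double bond.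

Energies are electronic, at B3LYP-D3(BJ)/def2-SVP in the gas phase, counted from the complex of the two partners; how far a bond has come means the share made of its change in Wiberg bond order between the path's two ends.

16.8 kcal/mol is the barrier, -23.6 kcal/mol the reaction energy.

At the saddle point N4-C9 measures 1.96 Å (bond order 0.48) and N8-C2 measures 2.24 Å (bond order 0.29).

On the mean the two forming bonds have come 39% of their way at the saddle point; the 45 steps of its class computed alike show a median of 39%, eight of ten between 35% and 41%: this step lies inside that span.

Up to a reaction energy of -26.9 kcal/mol, their median, these steps make up the more downhill half, with saddle points at a median of 38%; the other half at 40%: in this class the bonds have come less far at the saddle points of the more downhill steps; this step is of the less downhill half.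

Three classes computed alike, in the order of their median reaction energies, each with that median and with the median of how far the bonds have come at its saddle points: 158 steps of the kind a 1,3-dipolar cycloaddition of an azimine to an alkyne: -51.5 kcal/mol, 30%; this step's own class, 45 steps: -26.9 kcal/mol, 39%; 128 steps of the kind a loss of dihydrogen from a five-membered ring (a 1,4-elimination across the ring): +10.1 kcal/mol, 47%.

On a next step of this step's class allow for 4 points to either side of the class's median: eight of ten or more of its steps lie within that; less far the more downhill that next step is.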